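`C[N:8](O)[C:2](N)=O.N[CH:7]=[O:9]`

I start with the ring. Four atoms carry everything: N8, C7, O9 and C2. In the reactants they belong to two molecules. One is `C[N:8](O)[C:2](N)=O`, where N8 bears a methyl group and a hydroxyl group and is bonded to the carbonyl carbon C2. The other is `N[CH:7]=[O:9]`, where C7 is doubly bonded to O9 and also holds an amino group. The product is `C[N:8](O)[CH:7](N)[O:9][C:2](N)=O`.

I read off what has to happen. N8-C7 forms. C2-O9 forms. N8-C2 breaks. The C7-O9 bond drops to a single bond. So the carbonyl unit of the small amide ends up inserted between N8 and C2. C2 keeps its own amino group and its own carbonyl oxygen throughout. C7 ends with four single bonds: to N8, to O9, to its amino group and to its hydrogen.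

Now my questions. Where on the path does the transition state lie? How high is it? Does N8 take up its new partner C7 and let go of C2 in one motion, or one after the other? I leave them open and walk the path.

I need conventions before any value. For the energies, the level is B3LYP-D3(BJ)/def2-SVP in the gas phase and the energies are given in electronic energy, unless something else is named; a barrier is counted from the complex of the two partners. For the bonds, bond orders are Wiberg bond orders in the IAO basis and charges are IAO charges.

I pick a point on the reactant side of the path and look at the four-membered ring there. What I want to see is how close N8 stands to C7, how close O9 stands to C2, and what is left of the old link from N8 to C2. The calculation finds that at 25% of the stretch of the path in which the bonds change the electronic energy at B3LYP-D3(BJ)/def2-SVP in the gas phase is 41.2 kcal/mol above the complex of the two partners, with N8-C7 at 1.81 Å (bond order 0.47), C2-O9 at 1.98 Å (0.25), N8-C2 at 1.56 Å (0.79).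

Next question: where is the top? Here the computed path is plain: the transition state lies at 31% of the stretch of the path in which the bonds change. The height of that top comes out as a barrier of 42.2 kcal/mol in electronic energy above the complex of the two partners at B3LYP-D3(BJ)/def2-SVP in the gas phase. On the same geometries, the second method yields a barrier of 40.4 kcal/mol in electronic energy above the complex of the two partners at ωB97M-V/def2-TZVP//B3LYP-D3(BJ)/def2-SVP in the gas phase.

I move on to the product side. The thing to watch now is the old bond of N8 to C2, beside the two new links of the ring. I also want the energy at that place. In the computed path, at 75% of the stretch of the path in which the bonds change the electronic energy at B3LYP-D3(BJ)/def2-SVP in the gas phase is 26.9 kcal/mol above the complex of the two partners, with N8-C7 at 1.48 Å (bond order 0.93), C2-O9 at 1.40 Å (0.93), N8-C2 at 2.15 Å (0.13).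

That leaves the shape of the whole event. Is there a resting place anywhere between the two ends? According to the calculation, the path runs in two stages through a single transition state, with no minimum between them.

One question remains, the one about N8 itself. It is the atom that trades one carbon for another. Which of its two bonds moves ahead? On this point, along the path N8-C7 changes before N8-C2.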